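In `CO[C:1](=[O:8])[CH-:5][N+:9]#[C:6]C1CCC1>>CO[c:1]1[o:8][c:6](C2CCC2)[n:9][cH:5]1` the one bond to make is C6-O8, and no bond has to break outright.

As drawn, from left to right, this step is a ring closure of a C-acyl nitrile ylide to an oxazole.

What do the drawn structures place around these atoms? C6 carries the cyclobutane ring and is triply bonded to N9, which bears the positive formal charge. C5 bears the negative formal charge and one hydrogen, and it links N9 to C1, the carbonyl carbon of the methyl ester. O8 is the carbonyl oxygen on C1. The oxazole ring of the product has five atoms.

The drawing changes elsewhere too: C1-O8 drops to a single bond, C5-C1 rises to a double bond, and C6-N9 is triple on the left and a ring bond on the right. Throughout, the charges are IAO charges and the bond orders are of Wiberg's kind, in the IAO basis, at B3LYP-D3(BJ)/def2-SVP.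

How close do C6 and O8 stand at the saddle point? The optimised structure has C6-O8 at 2.21 Å at the transition state, and the finished ring has C6-O8 at 1.37 Å at the product end of the path.

How far has the new bond come there? C6-O8 stands at 20% of its change in bond order at the transition state. The three neighbouring bonds stand as C5-C1 with a bond order of 1.19, C6-N9 with a bond order of 2.05 and C1-O8 with a bond order of 1.54.

Where on the path does this point lie? This is an early transition state. And how do the bonds share the path? Along the path the bonds change in one stage.

What happens to the charges at the two ends of the new bond? The reactant shows a charge of 0.04 e on C6 at the reactant end of the path, and the saddle point shows a charge of 0.16 e on C6 at the transition state. The oxygen end shows a charge of -0.49 e on O8 at the reactant end of the path, and the saddle point shows a charge of -0.49 e on O8 at the transition state.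

How high is the climb? Unless the sentence names something else, read every energy as free energy (harmonic, 1 M) at ωB97M-V/def2-TZVP on geometries from B3LYP-D3(BJ)/def2-SVP in the gas phase and every barrier as measured from the minimum at the reactant end of the path. The calculation arrives at a 7.2 kcal/mol barrier at ωB97M-V/def2-TZVP//B3LYP-D3(BJ)/def2-SVP in the gas phase, in free energy (harmonic, 1 M), above the minimum at the reactant end of the path.

What does a polar continuum do to that climb? At B3LYP-D3(BJ)/def2-SVP, in electronic energy, the SMD (solvation model based on density) continuum model of acetonitrile in place of the gas phase moves the barrier, counted from the reactant at its lowest located minimum, by 0.5 kcal/mol: the two values count as about the same.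

Where does the step end? Its two minima are separated by a reaction energy of -25.3 kcal/mol at ωB97M-V/def2-TZVP//B3LYP-D3(BJ)/def2-SVP in the gas phase, in free energy (harmonic, 1 M), between the minima at the two ends of the path.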